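What does the step between this carboxylate and the fluorobenzyl bromide look like, bond by bond?

Take one pointed question with you: at the saddle point, how much bonding does the oxygen have to the methylene carbon, and how much does the bromine keep?

Here is the reaction as drawn: `o1c(C(Cl)(Cl)Cl)nc(n1)CC(N[C@H]1[C@@H]2N(C([C:7]([O-:4])=O)=CCS2)C1=O)=O.[Br:3][CH2:1]c1ccc(cc1)F>>C(c1nc(on1)C(Cl)(Cl)Cl)C(=O)N[C@H]1[C@H]2SCC=C([C:7](=O)[O:4][CH2:1]c3ccc(F)cc3)N2C1=O.[Br-:3]`.

In kind, the step is an SN2 attack on an alkyl halide by a carboxylate.

Read the left side with care. The substrate has a four-membered ring fused to a six-membered ring, and the six-membered ring holds sulfur and a carbon-carbon double bond. Its amide side chain carries a five-membered ring bearing a trichloromethyl group. The carboxylate sits on the double bond of the six-membered ring, with C7 as its carbon and O4 as the oxygen with the negative charge. In the fluorobenzyl bromide, C1 is a methylene carbon bonded to Br3 and to a benzene ring, with fluorine para to C1.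

Now compare the two sides. O4-C1 forms and C1-Br3 breaks. Br3 appears on the right as bromide, and C7 stays bonded to O4 on both sides as drawn.

That leaves some open questions. How stretched is C1-Br3 at the transition state? Where does O4 stand relative to Br3? Which partner gives electrons?

Take the stretching. The fluorobenzyl bromide has C1-Br3 at 1.98 Å in the path's first minimum. The computed saddle point shows lengths of 2.04 Å for O4-C1 and 2.49 Å for C1-Br3 at the saddle point. The new ester group has O4-C1 of length 1.44 Å at the path's product end.

Where is the oxygen? The three reacting atoms show O4-C1-Br3 at 167° in the transition structure.

Lengths alone leave your pointed question open, and it needs a measure of bonding. Here, GFN2-xTB provided the Wiberg bond orders and the charges. The calculation assigns an O4-C1 bond order of 0.29 at the saddle point and a C1-Br3 bond order of 0.49.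

What about the bond from the carboxylate carbon to the reacting oxygen? Here we find a C7-O4 bond order of 1.38.

And the electrons? The substrate has given up charge at the transition state, and the fluorobenzyl bromide has taken up charge at the saddle point.

How high is the barrier? Numbers mean gas-phase free energy (low modes treated after Grimme, 1 atm and 298 K), counted from the complex of both partners, except where stated. The origin of both energies and geometries is the neural network potential OrbMol v2. In the calculation, this step has a 16.2 kcal/mol barrier. The path was traced from a single initial conformer. The potential imitates ωB97M-V in def2-TZVPD.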